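Start with what the drawing shows you: `CO[C:3]([CH:2]=[CH2:9])=[CH2:8].C[C:6](C=O)=[CH2:1]>>CO[C:3]1=[CH:2][CH2:9][C@:6](C)(C=O)[CH2:1][CH2:8]1`. C3 carries the methoxy group and is bonded to the methylene end C8. C6 carries a methyl group and the formyl group, and it is bonded to the methylene end C1. Which bonds must form? C9-C6 and C8-C1 form, a ring of six atoms closes, C2-C3 rises to a double bond, and C3-C8, C2-C9 and C1-C6 each drop to a single bond.

As drawn, from left to right, this step is a Diels-Alder reaction.

What could you foresee from the structures alone? The forecaster reasoned that the methoxy group should push electron density to C8 and that the aldehyde group should make C1 the electrophilic end. The forecaster expected C8-C1 to run ahead of C9-C6 and expected this unevenness to lower the barrier. The quaternary centre forming at C6 should push the barrier back up. Two pi bonds giving way to two new single bonds should make the step strongly exothermic. The new quaternary centre and the lost conjugation of the aldehyde should trim that slightly.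

Now to the calculation. Energies are given in electronic energy at ωB97M-V/def2-TZVP//B3LYP-D3(BJ)/def2-SVP in the gas phase and a barrier is counted from the separated molecules, unless something else is named. The transition state here is endo, with the reacting atoms in a ring of six atoms. The step faces a barrier that comes to 18.1 kcal/mol in electronic energy above the separated molecules at ωB97M-V/def2-TZVP//B3LYP-D3(BJ)/def2-SVP in the gas phase. On the height of the climb, the blind forecast of 13.0 kcal/mol for the barrier in electronic energy above the separated molecules at ωB97M-V/def2-TZVP//B3LYP-D3(BJ)/def2-SVP in the gas phase turned out 5.1 kcal/mol too low.

But which number do you call the barrier? Walk through the kinds of energy, starting from that bare electronic value. The next stop is a barrier that comes to 19.7 kcal/mol in electronic energy with zero-point energy above the separated molecules at ωB97M-V/def2-TZVP//B3LYP-D3(BJ)/def2-SVP in the gas phase. The enthalpy of activation is the difference in enthalpy between the transition state and its starting point, with zero-point and thermal energy included. Enthalpy then gives a barrier that comes to 19.0 kcal/mol in enthalpy above the separated molecules at ωB97M-V/def2-TZVP//B3LYP-D3(BJ)/def2-SVP in the gas phase. Free energy brings a barrier that comes to 33.3 kcal/mol in free energy (harmonic, 1 atm) above the separated molecules at ωB97M-V/def2-TZVP//B3LYP-D3(BJ)/def2-SVP in the gas phase. Change the treatment of the low modes and you arrive at a barrier that comes to 33.5 kcal/mol in free energy (low modes after Grimme, 1 atm) above the separated molecules at ωB97M-V/def2-TZVP//B3LYP-D3(BJ)/def2-SVP in the gas phase. Change the standard state instead and you have a barrier that comes to 31.4 kcal/mol in free energy (harmonic, 1 M) above the separated molecules at ωB97M-V/def2-TZVP//B3LYP-D3(BJ)/def2-SVP in the gas phase. Both changes at once give a barrier that comes to 31.6 kcal/mol in free energy (low modes after Grimme, 1 M) above the separated molecules at ωB97M-V/def2-TZVP//B3LYP-D3(BJ)/def2-SVP in the gas phase.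

From where do you count? Everything so far starts from the separated molecules. The two partners also form a complex, a minimum at the reactant end of the path. From that minimum the climb is a barrier that comes to 13.0 kcal/mol in electronic energy above the complex of the two partners at ωB97M-V/def2-TZVP//B3LYP-D3(BJ)/def2-SVP in the gas phase. In free energy the same start gives a barrier that comes to 17.5 kcal/mol in free energy (harmonic, 1 atm) above the complex of the two partners at ωB97M-V/def2-TZVP//B3LYP-D3(BJ)/def2-SVP in the gas phase. How far apart do the two zeros lie with the smaller basis? Counted from the complex of the two partners the barrier in electronic energy at B3LYP-D3(BJ)/def2-SVP in the gas phase is 2.5 kcal/mol lower than counted from the separated molecules. Keep basis-set superposition in mind: with a double-zeta basis, partners that sit close use each other's basis functions, so the complex and the saddle point both come out a few kcal/mol too low relative to the separated molecules.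

Where does the step lead? The path closes with a reaction energy of -40.1 kcal/mol in electronic energy between the minima at the two ends of the path at B3LYP-D3(BJ)/def2-SVP in the gas phase. The step delivers a reaction energy of -44.1 kcal/mol in electronic energy between the minima at the two ends of the path at ωB97M-V/def2-TZVP//B3LYP-D3(BJ)/def2-SVP in the gas phase. The calculation reports a reaction energy of -43.2 kcal/mol in electronic energy between the separate, relaxed molecules of the two sides at ωB97M-V/def2-TZVP//B3LYP-D3(BJ)/def2-SVP in the gas phase. The blind forecast of -40.0 kcal/mol for the reaction energy in electronic energy between the separate, relaxed molecules of the two sides at ωB97M-V/def2-TZVP//B3LYP-D3(BJ)/def2-SVP in the gas phase turned out 3.2 kcal/mol too high.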